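The question is which bonds this step makes and where its computed outcome stands within its class. As drawn, `C[C:4]#[N+:3][CH2-:9].CCO[C:8](C)=[CH2:5]>>CCO[C@@:8]1(C)[C:4](C)=[N:3][CH2:9][CH2:5]1` has a methyl group on C4, while C8 bears a methyl group and an ethoxy group. The step drawn here, read from left to right, is a 1,3-dipolar cycloaddition of a nitrile ylide to an alkene. On the left, `[CH2-:9][N+:3]#[C:4]C` is the nitrile ylide: C4 is triply bonded to N3, N3 carries the formal positive charge, and the methylene end C9, joined to N3, carries the formal negative charge. The alkene `[CH2:5]=[C:8](C)OCC` has its double bond between C8 and the methylene end C5. On the right stands one molecule without formal charges, `CCO[C@:8]1(C)[CH2:5][CH2:9][N:3]=[C:4]1C`, a five-membered ring with one nitrogen. Two bonds are new: C4-C8 forms between the methyl-bearing carbon of the ylide and the ethoxy-bearing carbon of the alkene, and C9-C5 forms between the two methylene ends. C8-C5 drops to a single bond. The carbon-nitrogen triple bond of the ylide is gone, and the ring holds a carbon-nitrogen double bond in its place. C8 has four different neighbours on the product side and is drawn with one configuration. The comparison is of electronic energies in the gas phase; reaction energies are differences between the separate, relaxed molecules of the two sides; both levels are run on one set of geometries, from B3LYP-D3(BJ)/def2-SVP. For this step the calculation gives a reaction energy of -65.2 kcal/mol at B3LYP-D3(BJ)/def2-SVP and of -72.4 kcal/mol at ωB97M-V/def2-TZVP: a shift of -7.2 kcal/mol. In this class, with 262 steps counted, the median shift is -6.6 kcal/mol, with eight of ten between -7.9 kcal/mol and -5.8 kcal/mol; this step is among those counted and lies inside that span. As to a further step of the class, take 6.6 kcal/mol off the value at B3LYP-D3(BJ)/def2-SVP, and the result estimates its reaction energy at ωB97M-V/def2-TZVP, allowing 1.3 kcal/mol, that span's farthest reach from its median; the margin tells how well the one level can stand in for the other in this class, not how accurate either is. This step by the rule: -65.2 kcal/mol less 6.6 kcal/mol comes to -71.8 kcal/mol, where ωB97M-V/def2-TZVP gives -72.4 kcal/mol; 0.6 kcal/mol apart, inside the margin.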